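Shown `C1[C@@H](c2ccccc2)[N:7]([C@@H]2N(c3c(cccc3)[C@]2(C[C@@H]2C(N[C@H](C(=O)N2O)Cc2ccccc2)=O)O)C1=O)CCC[CH2:6][Br:9]>>N12[C@H]([C@@](C[C@H]3N(O)C([C@H](Cc4ccccc4)NC3=O)=O)(O)c3ccccc32)[N+:7]2(CCC[CH2:6]2)[C@H](c2ccccc2)CC1=O.[Br-:9]`, the forecaster thought of an attack by N7 on C6 from the back, with bromide departing. What happens here is a displacement of bromide by an amine of the same chain, which closes a ring. N7 carries a four-carbon chain, and C6 is the chain carbon bonded to Br9. N7-C6 forms and C6-Br9 breaks, and the product bears a positive charge on N7 beside a bromide ion.

The forecaster reasoned that a neutral molecule would become an ammonium ion paired with a bromide ion. It reasoned that nothing in the gas phase would support this developing charge separation, and it expected a raised barrier and a late transition state. The forecaster expected bromide to be a good leaving group, and it thought the tether would remove the cost of approach. The forecaster thought the tether would also make a collinear arrangement of nitrogen, carbon and bromine hard to reach. It reasoned that the electron-withdrawing aminal carbon beside N7 should reduce the nucleophilicity of that nitrogen. A hydroxyl group or the amide hydrogen might reach the departing bromide and ease the barrier through a weak contact, although the reactant might lack that contact. The forecaster weighed these effects into a single figure for the barrier. It expected the carbon-bromine bond to be clearly stretched at the saddle point and the forming bond between N7 and C6 to be fairly advanced. It reasoned that charge separation in the gas phase should push the saddle point towards the ion-pair side.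

How high does this step stand? The energies and structures were produced by OrbMol v2, a neural network potential. The zero is the minimum on the reactant side, in gas-phase electronic energy. The calculation arrives at a 35.4 kcal/mol barrier; the blind guess of 25.0 kcal/mol for the barrier proved 10.4 kcal/mol too low. Next comes a reaction energy of 1.6 kcal/mol, from the first minimum to the last, the products staying together as an ion pair. One initial conformer lies behind the barrier.

The geometry of the two changing bonds remains to be examined. The bond orders are of Wiberg's kind, taken from GFN2-xTB. For the bond to bromine, the optimised reactant has C6-Br9 measuring 1.96 Å at the path's reactant end. The saddle point carries a bond order of 0.57 for C6-Br9 at the saddle and shows C6-Br9 of length 2.50 Å at the saddle point. The guess of 2.60 Å for C6-Br9 lay 0.10 Å too long. On the nitrogen side, the product has N7-C6 measuring 1.52 Å at the product end of the path. The computed saddle point carries a bond order of 0.28 for N7-C6 in the transition structure and shows N7-C6 measuring 2.08 Å at the saddle point. The forecast of 2.10 Å for N7-C6 proved 0.02 Å too long. The bond orders place the saddle point earlier than the late transition state that the forecaster expected. The potential approximates ωB97M-V in def2-TZVPD. The reaction energy is uphill only because nothing solvates the ions in the gas phase: in a polar solvent such a ring closure runs downhill, to the ammonium salt.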